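The frontier orbital energies of the two molecules in `Fc1ccc([C:2]#[N+:4][CH2-:7])cc1.[CH2:8]=[O:5]>>Fc1ccc([C:2]2=[N:4][CH2:7][O:5][CH2:8]2)cc1` open the analysis, and the molecules need names for that: partner A is `[CH2-:7][N+:4]#[C:2]c1ccc(F)cc1`, which bears C2, N4 and C7, and partner B is `[CH2:8]=[O:5]`, which bears O5 and C8. The calculation places the HOMO of partner A at -5.5 eV at B3LYP-D3(BJ)/def2-SVP and the LUMO of partner A at -1.6 eV at B3LYP-D3(BJ)/def2-SVP. Partner B has the HOMO of partner B at -7.4 eV at B3LYP-D3(BJ)/def2-SVP and the LUMO of partner B at -1.3 eV at B3LYP-D3(BJ)/def2-SVP. Which pairing of a filled with an empty orbital lies closer? The gap from the HOMO of partner A to the LUMO of partner B at B3LYP-D3(BJ)/def2-SVP, 4.3 eV, is smaller than the gap from the HOMO of partner B to the LUMO of partner A at B3LYP-D3(BJ)/def2-SVP, 5.8 eV.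

As drawn, from left to right, this step is a 1,3-dipolar cycloaddition of a nitrile ylide to a carbonyl group.

The drawn structures show what has to happen. C2 carries a phenyl ring with fluorine in the para position, N4 bears a formal positive charge, and C7 is a methylene end with a formal negative charge. C8 of partner B carries two hydrogens. Two bonds form, C2-C8 and C7-O5, and a five-membered ring closes, while C8-O5 drops to a single bond and C2-N4 drops from a triple to a double bond. How long are the new contacts at the saddle point, how far has each one come, and which partner gives up electrons on the way there?

The saddle point has a single imaginary frequency of 187i cm-1 and lengths of 2.15 Å for C2-C8 and 2.52 Å for C7-O5 at the transition state. By bond order is meant the Wiberg bond order in the IAO basis, by charge the IAO charge, at B3LYP-D3(BJ)/def2-SVP. At this geometry the forming bonds show C2-C8 with a bond order of 0.35 at the transition state and C7-O5 with a bond order of 0.14. In terms of progress, C2-C8 has made 28% of its change in bond order, and C7-O5 has made 12% of its change in bond order. Of the bonds already present in the partners, the optimised structure has C8-O5 with a bond order of 1.67 and C7-N4 with a bond order of 1.60. As for the electrons, partner A shows a charge of -0.07 e on C2 at the reactant end of the path, then a charge of 0.04 e on C2 at the transition state. Partner B shows a charge of -0.39 e on O5 at the reactant end of the path, then a charge of -0.48 e on O5 at the transition state.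

Where between reactant and product does this point lie? The transition state is early, and the path has a single stage.

How high is the climb to it? From here on, unless something else is named, barriers are counted from the complex of the two partners and given in electronic energy, in the gas phase, at ωB97M-V/def2-TZVP//B3LYP-D3(BJ)/def2-SVP. The calculation gives a barrier that comes to 2.6 kcal/mol in electronic energy above the complex of the two partners at ωB97M-V/def2-TZVP//B3LYP-D3(BJ)/def2-SVP in the gas phase. Where does the step end? The closed ring stands at a reaction energy of -62.0 kcal/mol in electronic energy between the minima at the two ends of the path at ωB97M-V/def2-TZVP//B3LYP-D3(BJ)/def2-SVP in the gas phase.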